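Groups, read off the drawing: `[CH2:7]=[C:6]1C([C@]2(C)C[C@]31[C@@H](CC2)c1cccc(C)c1[C@@H]3C(=O)OC)=O.[C:4](F)(F)F>>C1[C@@H]2[C@@]3(C[C@](C)(C1)C(=O)[C:6]3[CH2:7][C:4](F)(F)F)[C@H](c1c(cccc21)C)C(OC)=O`. C7 is a bare methylene carbon, carrying two hydrogens. Its alkene partner C6 sits between the ketone carbonyl carbon and a quaternary ring carbon. That ring carbon is bonded to the carbon bearing the ester group. C4 carries three fluorines and the unpaired electron.

As drawn, the step is an attack of a carbon radical at the methylene end of an alkene that bears a carbonyl group.

One bond forms, C7-C4, and none breaks. C7-C6 falls to a single bond. In the drawn product the unpaired electron stands on C6, beside the ketone carbonyl carbon.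

How far apart are C7 and C4 in the transition structure? And has C7-C6 moved off its alkene length there, or does it match the reactant? The saddle point shows C7-C4 at 2.52 Å in the transition state and C7-C6 at 1.33 Å in the transition state. For comparison, the alkene bond appears as C7-C6 at 1.32 Å in the path's first minimum. The drawn product carries C7-C4 measuring 1.52 Å at the end of the path and C7-C6 at 1.49 Å at the product end of the path.

Now the energies: how high is the barrier, and where does the step finish? Convention for these notes: the scale is gas-phase free energy (298 K, 1 atm, low modes after Grimme), from the two partners' complex. Both geometries and energies stem from OrbMol v2, which is a neural network potential. The addition comes out with a 2.8 kcal/mol barrier. Its balance is a reaction energy of -39.3 kcal/mol between the minima at either end. Only one starting arrangement and conformer of the partners was followed. The potential mimics ωB97M-V in def2-TZVPD.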